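As drawn in `C[C:5]#[CH:1].FC(F)[S:9][OH:8]>>C[C:5](=[CH2:1])[S@:9](C(F)F)=[O:8]`, a methyl group sits on C5 of the triple bond, C1 at the other end of that bond carries one hydrogen, and a difluoromethyl group sits on S9. The partner on the left is propyne, a terminal alkyne. The partner on the right is difluoromethanesulfenic acid, in which S9 is bonded to the carbon of the difluoromethyl group and to O8, and O8 bears H8. In this step the O8-H8 bond breaks, H8 passes to C1, where the new C1-H8 bond forms, and S9 attaches to C5 through the new C5-S9 bond. In the product C1 and C5 are joined by a double bond; C1 now bears two hydrogens, C5 bears the sulfur, and O8, stripped of its hydrogen, is the doubly bonded oxygen of a sulfoxide at S9.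

38 reactions that we have computed ourselves make up a card (the numbers of one class's reactions, counted together) of this reaction's class: each is, as drawn, a syn addition of a sulfenic acid to an alkyne over five centres, giving the vinyl sulfoxide; these reactions all pair ethyne or a terminal alkyne with methanesulfenic acid or another sulfenic acid; their size: 5 to 9 non-hydrogen atoms in all. The card's reactions differ from one another in the group on the triple bond and the group on the sulfur of a sulfenic acid. Electronic energies throughout, at ωB97M-V/def2-TZVP//B3LYP-D3(BJ)/def2-SVP in the gas phase; barriers are measured from the separated molecules. Half of the card's barriers lie under 13.2 kcal/mol, half over it; the middle eight tenths reach from 8.6 kcal/mol to 15.7 kcal/mol. For a member left out, the estimate by the others' median lies 1.9 kcal/mol from its calculated barrier on the mean; it comes within two kcal/mol for 61% of the members. The other members' median gives this reaction 13.1 kcal/mol. This reaction's barrier from the calculation itself is 16.3 kcal/mol. Against the card's middle eight tenths this barrier lies over the span's upper end. At 3.2 kcal/mol too low, the estimate's miss is larger than the card's mean error of 1.9 kcal/mol. At the saddle point, C1-H8: between 1.43 Å and 1.59 Å in eight of ten of the card's reactions, 1.46 Å by the card's estimate, 1.37 Å in the calculation; C5-S9: between 2.32 Å and 2.42 Å in eight of ten of the card's reactions, 2.38 Å by the card's estimate, 2.45 Å in the calculation; O8-H8: between 1.08 Å and 1.17 Å in eight of ten of the card's reactions, 1.15 Å by the card's estimate, 1.22 Å in the calculation.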